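Question: which bonds does the step `CC[C:2](=[CH2:5])[CH:4]=[O:1].C1C[CH:6]=[CH:7]O1>>CC[C:2]1=[CH:4][O:1][C@H:7]2OCC[C@H:6]2[CH2:5]1` make and change, and what stands at its reacting atoms?

In `[CH2:5]=[C:2]([CH:4]=[O:1])CC` the aldehyde group, C4 double-bonded to O1, sits on C2; C2 also carries an ethyl group and is double-bonded to the terminal methylene carbon C5. In `[CH:6]1=[CH:7]OCC1`, a five-membered ring of four carbons and one oxygen, C6 and C7 are joined by the double bond; C7 is bonded to the ring oxygen and C6 to a ring methylene group. As drawn, from left to right, this step is a hetero-Diels-Alder reaction of a heterodiene with an alkene. The heterodiene is `C=C(C=O)CC` and the alkene is `C1=COCC1`.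

Two bonds form: C5-C6 joins the methylene end to a ring carbon, and O1-C7 joins the aldehyde oxygen to the ring carbon that bears the ring oxygen. C5-C2, C4-O1 and C6-C7 each drop to a single bond, and C2-C4 rises to a double bond. No pair of bonded atoms comes apart. The product `CC[C:2]1=[CH:4][O:1][C@H:7]2OCC[C@H:6]2[CH2:5]1` holds a new six-membered ring of O1, C4, C2, C5, C6 and C7, fused to the five-membered ring along C6-C7. In it C7 bears two oxygens, O1 and the ring oxygen, plus one hydrogen, and C6 and C7 are stereocentres as drawn.

All energies are electronic energies in the gas phase; the two levels differ in how the energy is computed, not in the structures: the geometries are those of B3LYP-D3(BJ)/def2-SVP; by reaction energy is meant the difference between the separate, relaxed molecules of the two sides. The reaction energy of this step is -33.2 kcal/mol at B3LYP-D3(BJ)/def2-SVP, -25.7 kcal/mol at B3LYP-D3(BJ)/def2-TZVP; the shift is +7.5 kcal/mol. In this class, with 174 steps counted, the median shift is +7.1 kcal/mol and eight of ten fall between +6.6 kcal/mol and +7.9 kcal/mol; this step is among those counted and lies inside that span. On a further step of the class, add 7.1 kcal/mol to its reaction energy at B3LYP-D3(BJ)/def2-SVP to estimate the one at B3LYP-D3(BJ)/def2-TZVP, give or take 0.8 kcal/mol, as far as that span reaches from the median; that margin is on the change of level alone. This step by the rule: -33.2 kcal/mol plus 7.1 kcal/mol comes to -26.1 kcal/mol; at B3LYP-D3(BJ)/def2-TZVP the calculation gives -25.7 kcal/mol, a gap of 0.4 kcal/mol, inside the margin.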